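For the step `O=C(c1ccco1)/[CH:1]=[CH:4]/c1csc2ccccc12.C1[CH:8]=[CH:6][CH:9]=[CH:2]1.FC(F)(F)c1cc(NC(=S)Nc2cc(C(F)(F)F)cc(C(F)(F)F)c2)cc(C(F)(F)F)c1>>O=C(c1ccco1)[C@@H:1]1[C@@H:4](c2csc3ccccc23)[C@H:8]2C[C@@H:2]1[CH:9]=[CH:6]2.FC(F)(F)c1cc(NC(=S)Nc2cc(C(F)(F)F)cc(C(F)(F)F)c2)cc(C(F)(F)F)c1`, which of the bonds C4-C8 and C1-C2 is the shorter at the transition state, and how large is the barrier?

Read left to right, the step is a Diels-Alder reaction of an unsaturated carbonyl compound with a thiourea beside it.

The answer begins with the drawn structures. In the substrate, C1 and C4 are joined by a double bond. C1 carries a carbonyl group whose other side is a furan ring, and C4 carries a benzothiophene ring. In the cyclopentadiene, C8 is double-bonded to C6 and C2 to C9, C6 and C9 are joined by a single bond, and a methylene group links C8 to C2. The diaryl thiourea, with its four trifluoromethyl groups, stands unchanged on both sides of the arrow.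

Comparing the two sides, C4-C8 forms and C1-C2 forms. C1-C4 becomes a single bond, as do C8-C6 and C9-C2, and C6-C9 rises to a double bond. In the product, the methylene group bridges C8 and C2. The two alkene carbons carry different groups. Do C4-C8 and C1-C2 have equal lengths at the saddle point? Both geometries and energies stem from a neural network potential, OrbMol v2. The potential stands in for ωB97M-V with def2-TZVPD. Geometries and energies both include a correction from a small network trained on related steps at the potential's target DFT level.

C1-C2 at the saddle, 2.36 Å, is longer than C4-C8, 2.08 Å. The yardstick for these distances is C4-C8 at 1.57 Å at the end of the path, with C1-C2 at 1.57 Å at the product end.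

How much bonding do the new contacts carry at the saddle point, and what do the old bonds look like there? The bond orders are of Wiberg's kind, by GFN2-xTB. The transition state has a bond order of 0.38 for C4-C8 in the transition structure and a bond order of 0.21 for C1-C2. The alkene unit of the substrate shows a bond order of 1.38 for C1-C4. In the cyclopentadiene unit, the computed structure has a bond order of 1.42 for C8-C6, a bond order of 1.50 for C9-C2 and a bond order of 1.40 for C6-C9.

The remaining question concerns the energy. For the energies, barriers are counted from the starting minimum, in gas-phase electronic energy; in that minimum the molecules lie together as one complex. The step carries an activation barrier of 17.1 kcal/mol. On which side of the reactants does the product lie? The computation finds a -21.6 kcal/mol reaction energy, from start to end of the path, the products staying together as one complex. A single arrangement and conformer of the partners was followed, and a lower one is not ruled out. The drawing leaves out a hydrogen bond from a hydrogen on nitrogen of the diaryl thiourea to a carbonyl oxygen, present at all three points. The carbonyl group on the alkene lies under the diene (endo), and the other approach is not told here.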